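`CC(C)(C)O[C:1]1=[C:5](C(F)(F)F)[CH2:3][N:4]=[N:2][CH2:6]1`

Let us begin with what the drawing gives us. We have a six-membered ring that holds two nitrogens and four carbons. The two nitrogens, N2 and N4, are joined to each other by a double bond. C1 carries the tert-butoxy group through its oxygen, and C5 carries the trifluoromethyl group. C1 and C5 are the two ends of the ring's carbon-carbon double bond. Each nitrogen has a methylene neighbour: C6 stands between N2 and C1, and C3 stands between N4 and C5. Both substituents therefore sit on carbons directly next to the methylene groups, and neither sits on a carbon bonded to nitrogen.

Here is the step on the board: `CC(C)(C)O[C:1]1=[C:5](C(F)(F)F)[CH2:3][N:4]=[N:2][CH2:6]1>>CC(C)(C)O[C:1]([C:5](C(F)(F)F)=[CH2:3])=[CH2:6].[N:4]#[N:2]`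

The step drawn here, read from left to right, is a retro-Diels-Alder loss of dinitrogen from a 3,6-dihydropyridazine to a diene.

Reading across the arrow, two bonds break, C3-N4 and C6-N2. N2 and N4 leave as dinitrogen, and the four carbons stay joined in a chain with a methylene group at each end. In the drawn product, C3-C5 rises to a double bond, C1-C6 rises to a double bond, N2-N4 rises to a triple bond, and C5-C1 drops to a single bond.

Two questions are open for us. How high is the saddle point of this step, and what does each level of theory give for it on one fixed set of structures? The saddle point and the minima on both sides were optimised at B3LYP-D3(BJ)/def2-SVP, and every other level we discuss is a single point on those structures.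

What follows is electronic energy at B3LYP-D3(BJ)/def2-SVP in the gas phase wherever nothing else is named, with each barrier counted from the reactant at its lowest located minimum. For this step the calculation gives a barrier of 9.9 kcal/mol in electronic energy above the reactant at its lowest located minimum at B3LYP-D3(BJ)/def2-SVP in the gas phase. Across the whole step we have a reaction energy in electronic energy between the separate, relaxed molecules of the two sides at B3LYP-D3(BJ)/def2-SVP in the gas phase that comes to -30.4 kcal/mol.

Now let us change the basis set alone and take B3LYP-D3(BJ)/6-31G(d). On our structures this gives a barrier of 9.1 kcal/mol in electronic energy above the reactant at its lowest located minimum at B3LYP-D3(BJ)/6-31G(d)//B3LYP-D3(BJ)/def2-SVP in the gas phase. For the two sides we find a reaction energy in electronic energy between the separate, relaxed molecules of the two sides at B3LYP-D3(BJ)/6-31G(d)//B3LYP-D3(BJ)/def2-SVP in the gas phase that comes to -29.4 kcal/mol. Going from B3LYP-D3(BJ)/def2-SVP to B3LYP-D3(BJ)/6-31G(d)//B3LYP-D3(BJ)/def2-SVP, in electronic energy in the gas phase, moves the barrier, counted from the reactant at its lowest located minimum, by 0.8 kcal/mol, which counts as about the same.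

Next on the board comes B3LYP/6-31G(d). Here the saddle point stands at a barrier of 9.2 kcal/mol in electronic energy above the reactant at its lowest located minimum at B3LYP/6-31G(d)//B3LYP-D3(BJ)/def2-SVP in the gas phase. The step as a whole has a reaction energy in electronic energy between the separate, relaxed molecules of the two sides at B3LYP/6-31G(d)//B3LYP-D3(BJ)/def2-SVP in the gas phase that comes to -32.7 kcal/mol. Going from B3LYP-D3(BJ)/def2-SVP to B3LYP/6-31G(d)//B3LYP-D3(BJ)/def2-SVP, in electronic energy in the gas phase, moves the barrier, counted from the reactant at its lowest located minimum, by 0.8 kcal/mol, which counts as about the same.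

The last entry brings another functional and another basis set at once. With it the calculation arrives at a barrier of 12.6 kcal/mol in electronic energy above the reactant at its lowest located minimum at ωB97M-V/def2-TZVP//B3LYP-D3(BJ)/def2-SVP in the gas phase. Across the step we then have a reaction energy in electronic energy between the separate, relaxed molecules of the two sides at ωB97M-V/def2-TZVP//B3LYP-D3(BJ)/def2-SVP in the gas phase that comes to -36.5 kcal/mol. Going from B3LYP-D3(BJ)/def2-SVP to ωB97M-V/def2-TZVP//B3LYP-D3(BJ)/def2-SVP, in electronic energy in the gas phase, raises the barrier, counted from the reactant at its lowest located minimum, by 2.7 kcal/mol.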